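Bonds to make and break in `O=[C:7](O)[CH:8](O)[C-:1]=[NH2+:9]>>O=[C:7](O)/[C:1]([NH2:9])=[CH:8]\O`: C7-C1 forms, C7-C8 breaks. What changes in this step is this: a carbon-carbon bond forms, a carbon-carbon bond breaks, a carbon-carbon single bond becomes a double bond and a carbon-nitrogen double bond becomes a single bond; the class of this step holds steps that start from one molecule, taken from a public data set and computed anew, that share one pattern of such changes with it. The class takes in which changing bonds share an atom and leaves out all else in a structure; in size the members go up to 10 non-hydrogen atoms.

The reactant `[NH2+:9]=[C-:1][CH:8](O)[C:7](=O)O` has a chain of three carbons, C7, C8 and C1, and starts from one molecule. C7 is a carboxylic acid carbon, with a carbonyl oxygen and a hydroxyl group on it. C8 carries one hydrogen and a hydroxyl group, and its remaining bonds go to C7 and C1. C1 has two neighbours as drawn, C8 and N9, holds no hydrogen and bears a formal negative charge. N9 is double-bonded to C1, carries two hydrogens and bears a formal positive charge, and the molecule is neutral overall. The group that changes its carbon is the whole carboxylic acid, C7 with its two oxygens. At the saddle point C7, C8 and C1 form a three-membered ring, and N9 lies outside it. In the product `[NH2:9]/[C:1](=[CH:8]/O)[C:7](=O)O` C1-C8 is a double bond and C1-N9 a single bond; C1 bears the carboxylic acid group and an amino group, C8 a hydrogen and a hydroxyl group, and both formal charges are gone.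

Gas phase, electronic energies, barriers from the minimum at the reactant end of the path; the geometries come from B3LYP-D3(BJ)/def2-SVP. This step's barrier is 25.6 kcal/mol at B3LYP/def2-SVP and 26.0 kcal/mol at B3LYP-D3(BJ)/def2-SVP: it moves by +0.4 kcal/mol. The 137 steps of its class computed alike show +0.2 kcal/mol in the median for that change, eight of ten between -0.4 kcal/mol and +0.6 kcal/mol: this step lies inside that span. The class's median move, +0.2 kcal/mol, is small: what counts on a next step of this class computed alike is the allowance: the barrier at B3LYP/def2-SVP with the median added came within 0.6 kcal/mol of the barrier at B3LYP-D3(BJ)/def2-SVP in eight of ten or more of these steps. This step's own barriers, 25.6 kcal/mol at B3LYP/def2-SVP and 26.0 kcal/mol at B3LYP-D3(BJ)/def2-SVP, differ by 0.4 kcal/mol; the class's median added gives a sum of 25.8 kcal/mol, 0.2 kcal/mol away: within the allowance. The 137 steps counted include this step.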